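`C[N-:7][N+:5]#[C:6]C(F)(F)F.COC(=O)C[C:2]#[C:3]C`

When the group on C2 of an alkyne is changed in a ring closure with one fixed partner, how high is the barrier for each member, and which other quantity changes from member to member along with it?

The one position that varies is the group on C2, and four groups are tried there: (methoxycarbonyl)methyl, 3-furyl, acetoxymethyl and pentafluorophenyl. For the (methoxycarbonyl)methyl member the reaction as drawn is `C[N-:7][N+:5]#[C:6]C(F)(F)F.COC(=O)C[C:2]#[C:3]C>>COC(=O)C[c:2]1[n:7](C)[n:5][c:6](C(F)(F)F)[c:3]1C`. The partner common to all four is `C[N-:7][N+:5]#[C:6]C(F)(F)F`. Its chain starts with a methyl group on N7, which carries the formal negative charge. N7 is bonded to N5, which carries the formal positive charge, and N5 is joined by a triple bond to C6, which bears a trifluoromethyl group. The other partner is an alkyne with a methyl group on C3 and the varied group on C2.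

In every member two bonds form, C6-C3 and N7-C2: one new carbon-carbon bond and one new carbon-nitrogen bond. They close one ring of five atoms, made up of C2, C3, C6, N5 and N7. At the transition state of each member the reacting atoms form a ring of five atoms. No bond is drawn as breaking. The C3-C2 triple bond and the C6-N5 triple bond of the reactants both end up as bonds of the new ring, and N5-N7 stands in that ring as well. In the product, drawn for this member as `COC(=O)C[c:2]1[c:3](C)[c:6](C(F)(F)F)[n:5][n:7]1C`, the varied group stands on C2, next to N7 and its methyl group. The methyl group on C3 stands between the varied group and the trifluoromethyl group on C6, and C6 is bonded to N5.

What differs therefore sits directly on a reacting atom, C2, the alkyne carbon that takes up N7. The reacting atoms themselves are the same four carbon and nitrogen positions plus N5 in all members, and the four groups fall into two pairs as drawn. In the 3-furyl member, `C[C:3]#[C:2]c1ccoc1`, and the pentafluorophenyl member, `C[C:3]#[C:2]c1c(F)c(F)c(F)c(F)c1F`, a ring is bonded directly to C2. The 3-furyl group is a ring of five atoms with one oxygen, attached through a carbon that has no bond to that oxygen. The pentafluorophenyl group is a ring of six carbons in which every carbon apart from the point of attachment bears a fluorine atom. In the (methoxycarbonyl)methyl member, `C[C:3]#[C:2]CC(=O)OC`, and the acetoxymethyl member, `C[C:3]#[C:2]COC(C)=O`, a methylene group stands between C2 and an ester. The two esters are attached in opposite ways: in the (methoxycarbonyl)methyl member the methylene carbon is bonded to the carbonyl carbon, in the acetoxymethyl member to the oxygen that carries the acetyl group.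

Three questions stay open: how high the barrier stands in each member, what the reaction energy is, and what the transition state looks like in terms of its bonds.

The barriers need a common yardstick. The level is ωB97M-V/def2-TZVP//B3LYP-D3(BJ)/def2-SVP in the gas phase and the energies are given in electronic energy, unless something else is named; a barrier is counted from the complex of the two partners. Taking the members in neighbouring pairs, the barrier in electronic energy above the complex of the two partners at ωB97M-V/def2-TZVP//B3LYP-D3(BJ)/def2-SVP in the gas phase for the (methoxycarbonyl)methyl member, 14.5 kcal/mol, and that for the 3-furyl member, 14.2 kcal/mol, are about the same. The remaining pair comes next: the barrier in electronic energy above the complex of the two partners at ωB97M-V/def2-TZVP//B3LYP-D3(BJ)/def2-SVP in the gas phase for the acetoxymethyl member, 13.8 kcal/mol, and that for the pentafluorophenyl member, 12.9 kcal/mol, are about the same. Over the four members the calculation spans a range of 1.6 kcal/mol between the lowest and the highest value of the barrier in electronic energy above the complex of the two partners at ωB97M-V/def2-TZVP//B3LYP-D3(BJ)/def2-SVP in the gas phase in the series. Beside that stands a range of 1.4 kcal/mol between the lowest and the highest value of the barrier in electronic energy above the complex of the two partners at B3LYP-D3(BJ)/def2-SVP in the gas phase in the series.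

Now the reaction energy. Does it change from member to member along with the barrier? In rising order of the reaction energy in electronic energy between the minima at the two ends of the path at ωB97M-V/def2-TZVP//B3LYP-D3(BJ)/def2-SVP in the gas phase: the acetoxymethyl member, -113.2 kcal/mol; the (methoxycarbonyl)methyl member, -111.1 kcal/mol, and the pentafluorophenyl member, -110.7 kcal/mol, and the 3-furyl member, -110.3 kcal/mol, about the same.

The last question goes to the bonds at the saddle point. The bond orders are of Wiberg's kind, in the IAO basis, at B3LYP-D3(BJ)/def2-SVP. Where on the path does the transition state lie? The transition state is early in all four members. How much of the bond change has taken place there? On average the two forming bonds stand at 16% of their change in bond order at the transition state of the (methoxycarbonyl)methyl member, and on average the two forming bonds stand at 16% of their change in bond order at the transition state of the acetoxymethyl member. For the two members with a ring on C2, on average the two forming bonds stand at 15% of their change in bond order at the transition state of the 3-furyl member, and on average the two forming bonds stand at 15% of their change in bond order at the transition state of the pentafluorophenyl member.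

Do the two new bonds keep pace with each other, C6-C3 against N7-C2? At the transition state of the (methoxycarbonyl)methyl member, C6-C3 and N7-C2 are about equally far along, and at the transition state of the acetoxymethyl member, C6-C3 and N7-C2 are about equally far along. C6-C3 and N7-C2 are about equally far along at the transition state of the 3-furyl member. The pentafluorophenyl member remains. C6-C3 stands at 18% of its change in bond order at the transition state of the pentafluorophenyl member, and N7-C2 stands at 12% of its change in bond order.

How evenly the bonds change also comes as one number for each member. The calculation assigns a synchronicity of 0.85 at the transition state of the (methoxycarbonyl)methyl member and a synchronicity of 0.84 at the transition state of the 3-furyl member. The other two members carry a synchronicity of 0.89 at the transition state of the acetoxymethyl member and a synchronicity of 0.79 at the transition state of the pentafluorophenyl member.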